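`CC(=O)[N-:3][N+:1](C)=[CH2:4].FC[C:6]#[CH:7]`

Let us start with what hangs on the reacting atoms. N3 carries an acetyl group and a formal negative charge. Its neighbour N1 carries a methyl group and a formal positive charge, and it is double-bonded to the methylene end C4. On the alkyne, C7 is the terminal carbon and C6 bears the fluoromethyl group. The whole step on the board is `CC(=O)[N-:3][N+:1](C)=[CH2:4].FC[C:6]#[CH:7]>>CC(=O)[N:3]1[N:1](C)[CH2:4][CH:7]=[C:6]1CF`. As drawn, from left to right, this step is a 1,3-dipolar cycloaddition of an azomethine imine to an alkyne. C4-C7 and N3-C6 are the new bonds, and a five-membered ring closes.

From these structures one would expect the acetyl group to draw the negative charge of N3 toward its oxygen, which should make N3 less nucleophilic and raise the barrier. The forecaster reasoned that the fluoromethyl group would lower the alkyne orbitals slightly and activate the alkyne only moderately. The forecaster reasoned that sigma bonds in place of pi bonds would make the step strongly exothermic, and it thought that the lost stabilisation of the dipole and of the acyl conjugation would temper that.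

Now we need an energy. The setting, unless another is named: electronic energy, ωB97M-V/def2-TZVP//B3LYP-D3(BJ)/def2-SVP, the gas phase, with a barrier measured from the separated molecules. The calculation gives a barrier that comes to 8.8 kcal/mol in electronic energy above the separated molecules at ωB97M-V/def2-TZVP//B3LYP-D3(BJ)/def2-SVP in the gas phase. On the height of this climb, the blind forecast of 17.0 kcal/mol for the barrier in electronic energy above the separated molecules at ωB97M-V/def2-TZVP//B3LYP-D3(BJ)/def2-SVP in the gas phase came out 8.2 kcal/mol too high.

We can now walk through the other kinds of energy for the same saddle point. Zero-point energy comes next, and we write a barrier that comes to 9.9 kcal/mol in electronic energy with zero-point energy above the separated molecules at ωB97M-V/def2-TZVP//B3LYP-D3(BJ)/def2-SVP in the gas phase. The enthalpy of activation is the heat content of the saddle point minus that of the starting molecules, with vibrational and thermal motion included in both. On that scale we have a barrier that comes to 9.4 kcal/mol in enthalpy above the separated molecules at ωB97M-V/def2-TZVP//B3LYP-D3(BJ)/def2-SVP in the gas phase. Harmonic free energy brings a barrier that comes to 22.7 kcal/mol in free energy (harmonic, 1 atm) above the separated molecules at ωB97M-V/def2-TZVP//B3LYP-D3(BJ)/def2-SVP in the gas phase. Handling the low modes after Grimme brings a barrier that comes to 22.9 kcal/mol in free energy (low modes after Grimme, 1 atm) above the separated molecules at ωB97M-V/def2-TZVP//B3LYP-D3(BJ)/def2-SVP in the gas phase. With the standard state moved, the harmonic treatment shows a barrier that comes to 20.8 kcal/mol in free energy (harmonic, 1 M) above the separated molecules at ωB97M-V/def2-TZVP//B3LYP-D3(BJ)/def2-SVP in the gas phase. The Grimme treatment then shows a barrier that comes to 21.0 kcal/mol in free energy (low modes after Grimme, 1 M) above the separated molecules at ωB97M-V/def2-TZVP//B3LYP-D3(BJ)/def2-SVP in the gas phase.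

Next we look at the zero of the count. The two partners also form a complex, the minimum at the reactant end of the path. Counted from there, we find a barrier that comes to 14.0 kcal/mol in electronic energy above the complex of the two partners at ωB97M-V/def2-TZVP//B3LYP-D3(BJ)/def2-SVP in the gas phase. How far apart do the two zeros lie? Counted from the complex of the two partners the barrier in electronic energy at B3LYP-D3(BJ)/def2-SVP in the gas phase is 7.0 kcal/mol higher than counted from the separated molecules. One caution: in a basis of this size each partner borrows the other's basis functions once the two are close, which lowers the complex and the transition state by a few kcal/mol against the separated molecules (basis-set superposition).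

Where does the step lead? The step delivers a reaction energy that comes to -53.8 kcal/mol in electronic energy between the minima at the two ends of the path at ωB97M-V/def2-TZVP//B3LYP-D3(BJ)/def2-SVP in the gas phase. We also have a reaction energy that comes to -53.9 kcal/mol in electronic energy between the minima at the two ends of the path at B3LYP-D3(BJ)/def2-SVP in the gas phase. We then write down a reaction energy that comes to -66.4 kcal/mol in electronic energy between the separate, relaxed molecules of the two sides at ωB97M-V/def2-TZVP//B3LYP-D3(BJ)/def2-SVP in the gas phase. The blind forecast of -45.0 kcal/mol for the reaction energy in electronic energy between the separate, relaxed molecules of the two sides at ωB97M-V/def2-TZVP//B3LYP-D3(BJ)/def2-SVP in the gas phase came out 21.4 kcal/mol too high.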